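`C[c:6]1nc[cH:7][n:8][n:3]1.CCO[C:4]#[CH:5]`

A methyl group stands on C6 of the triazine and an ethoxy group on C4 of the alkyne in the reaction as drawn: `C[c:6]1nc[cH:7][n:8][n:3]1.CCO[C:4]#[CH:5]>>CCO[c:4]1[c:6](C)nc[cH:7][cH:5]1.[N:8]#[N:3]`.

The step drawn here, read from left to right, is a Diels-Alder reaction of a triazine or pyridazine with an alkyne in which dinitrogen leaves in the same kinetic step.

From the saddle point the path followed at this level leads down to the aromatic ring and dinitrogen and passes the bicyclic adduct's geometry without stopping at a minimum.

The triazine `C[c:6]1nc[cH:7][n:8][n:3]1` is a six-membered ring with three nitrogen atoms: N3 and N8 are neighbours, N3 is bonded to C6, and N8 is bonded to C7. The third nitrogen, unlabelled, is the other ring neighbour of C6. C7 carries a hydrogen atom, and its other ring neighbour is an unlabelled carbon that also carries one. The alkyne `[CH:5]#[C:4]OCC` is terminal: C5 carries a hydrogen atom, C4 carries the oxygen of the ethoxy group, and C4-C5 is drawn as a triple bond. Two bonds form, C6-C4 and C7-C5. Two bonds break, C6-N3 and N8-C7, and N3 and N8 leave as dinitrogen, `[N:8]#[N:3]`. The new ring in `CCO[c:4]1[cH:5][cH:7]cn[c:6]1C` is a pyridine that holds C4 and C5 where N3 and N8 stood; C4 bears the ethoxy group beside C6 with its methyl group, and C5 and C7 each bear a hydrogen atom.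

Both barriers are electronic energies in the gas phase, counted from the separated molecules, on geometries from B3LYP-D3(BJ)/def2-SVP.

The barrier of this step: 24.1 kcal/mol at M06-2X/def2-TZVP; 23.5 kcal/mol at ωB97M-V/def2-TZVP; the move, -0.6 kcal/mol.

That move has a median of -0.5 kcal/mol in its class (296 steps computed alike) and runs from -1.0 kcal/mol to -0.1 kcal/mol in eight of ten: this step lies inside that span.

A small median move, -0.5 kcal/mol: the allowance is what to mind; for a next step computed alike, put the ωB97M-V/def2-TZVP barrier at the M06-2X/def2-TZVP barrier plus the class's median, allowance 0.5 kcal/mol: no fewer than eight of ten counted steps lay within the allowance.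

The bare distance between this step's two barriers is 0.6 kcal/mol; with the median added the sum reads 23.6 kcal/mol and misses by 0.1 kcal/mol: within the allowance.

The 296 steps counted include this step.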